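How high is the barrier of this step, and which number should I quote?

Begin with the drawing: `c1n([C@@]2(F)C[C@]2(C)CO)c2c(n1)c(N)nc[n:1]2.C[CH2:8][Br:6]>>c12n([C@]3(C[C@@]3(CO)C)F)cnc2c(N)nc[n+:1]1[CH2:8]C.[Br-:6]`. N1 is a ring nitrogen with two neighbours, a ring carbon that bears hydrogen and a ring-fusion carbon. That fusion carbon is also bonded to the ring nitrogen carrying the cyclopropane with its fluorine. The carbon bearing hydrogen joins the second nitrogen of the six-membered ring, and next to that nitrogen stands the carbon with the amino group. C8 carries a methyl group, two hydrogens and Br6. In the product N1 bears the ethyl group and a formal positive charge, and bromide is the second product. So N1-C8 forms and C8-Br6 breaks.

The change drawn is a displacement of halide from an alkyl halide by a pyridine-type nitrogen.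

Three things are open. How high does the saddle point lie? What happens to that height when the kind of energy changes? And what happens when the count begins from another zero?

One convention comes ahead of any energy: energies are gas-phase electronic energy, counted from the isolated molecules, where nothing else is named. The source of both energies and geometries is a neural network potential named OrbMol v2.

This step has a barrier of 25.7 kcal/mol in electronic energy above the separate molecules. A single initial conformer underlies the barrier.

Take the kind of energy next. The treatment of low modes after Grimme gives each vibration an entropy between that of a harmonic oscillator and that of a free rotor, closer to the rotor the softer the vibration, while zero-point energy and enthalpy stay harmonic. The barrier from the separate molecules goes up by 13.4 kcal/mol once free energy (298 K, 1 atm, low modes treated after Grimme) is used instead of electronic energy. The step then has a barrier of 39.1 kcal/mol in free energy above the isolated molecules.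

Now the zero of the count. From the complex of both partners the electronic barrier is 7.0 kcal/mol higher than from the separated molecules. For the same saddle point, that gives a barrier of 32.7 kcal/mol in electronic energy above the complex of both partners. With free energy in its place, the saddle point shows a barrier of 34.0 kcal/mol in free energy above the complex of both partners. The potential imitates ωB97M-V/def2-TZVPD.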